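`[CH2:3]=[S+:7][O-:1].CC/[CH:5]=[CH:2]/C=O>>CC[C@@H:5]1[O:1][S:7][CH2:3][C@H:2]1C=O`

`[CH2:3]=[S+:7][O-:1].O=C/[CH:2]=[CH:5]/c1ccco1>>O=C[C@H:2]1[CH2:3][S:7][O:1][C@@H:5]1c1ccco1`

One class holds both reactions shown: taken from left to right as drawn, either one is a 1,3-dipolar cycloaddition of a sulfine (a thiocarbonyl oxide) to an alkene.

In both the ethyl member and the 2-furyl member, the left-hand side holds the same sulfine, made up of the methylene carbon C3, the sulfur S7 and the oxygen O1, and an alkene with the double bond C2-C5 and a formyl group on C2. The right-hand side of each is one molecule, a ring of five atoms: C5, O1, S7, C3 and C2 in that order, with C2 bonded back to C5. Two bonds form, the same two in both members. C3-C2 joins the methylene carbon to the alkene carbon that bears the formyl group, and O1-C5 joins the sulfine oxygen to the other alkene carbon. C3-S7 drops to a single bond, and C2-C5 drops to a single bond. The positive charge drawn on S7 and the negative charge drawn on O1 are gone on the right-hand side. One group is changed: the ethyl member has an ethyl group where the 2-furyl member has a 2-furyl group. That group sits on C5, an atom whose bonds change, on both sides of each reaction: on the alkene carbon at the left, and on the ring carbon bonded to O1 at the right.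

Right-hand side less left-hand side, taken between the separate, relaxed molecules of the two sides: that is either member's reaction energy; the structures of reactants and products were optimised once, at B3LYP-D3(BJ)/def2-SVP, and both levels use them; lower means more negative or less positive, and a lower member is named only where the two differ by more than 1.0 kcal/mol; neither the kind of energy nor the medium changes: each number is an electronic reaction energy in the gas phase.

For the reaction energy at B3LYP-D3(BJ)/def2-SVP the calculation returns -41.2 kcal/mol for the ethyl member and -34.7 kcal/mol for the 2-furyl member; the ethyl member's reaction energy is the lower of the two, by 6.5 kcal/mol.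

At ωB97M-V/def2-TZVP the ethyl member shows a reaction energy of -33.4 kcal/mol, the 2-furyl member one of -28.2 kcal/mol; the two differ by 5.2 kcal/mol, with the ethyl member the lower.

The 2-furyl member's reaction energy less the ethyl member's equals the energy of an exchange on paper, in which the 2-furyl member's reaction runs forwards and the ethyl member's backwards.

On going from B3LYP-D3(BJ)/def2-SVP to ωB97M-V/def2-TZVP the reaction energy of the ethyl member shifts by +7.8 kcal/mol, the one of the 2-furyl member by +6.5 kcal/mol; the difference reads +6.5 kcal/mol at B3LYP-D3(BJ)/def2-SVP and +5.2 kcal/mol at ωB97M-V/def2-TZVP and so changes by 1.3 kcal/mol.

For 495 counted pairs from 378 reactions of the class, the median shift of a reaction energy is 8.2 kcal/mol in size, the median change of a difference 0.8 kcal/mol; eight in ten differences change by 1.7 kcal/mol or less; of 384 pairs with a lower member at B3LYP-D3(BJ)/def2-SVP, that member is still the lower at ωB97M-V/def2-TZVP in 328, the other one in 3, and the call is too close in 53; the pairs counted for the class include this pair.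

For a pair of the class that was not counted, the difference at B3LYP-D3(BJ)/def2-SVP serves as the estimate at ωB97M-V/def2-TZVP, to within 1.7 kcal/mol eight times out of ten; the ranking is kept in 328 of 384 ranked pairs; for a single reaction energy the median shift is 8.2 kcal/mol: at least twice a difference's 0.8 kcal/mol; the 1.7 kcal/mol reflects how the differences scatter, not how accurate either level is.

The rule, applied to this pair, misses by 1.3 kcal/mol, within the 1.7 kcal/mol allowed; the ethyl member stays the lower member, at B3LYP-D3(BJ)/def2-SVP and at ωB97M-V/def2-TZVP.

How often such an estimate holds was counted on some computed cases of the class; for further cases it may hold less often.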